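`Br[c:2]1[cH:4][cH:7]o[cH:9]1.C/[CH:1]=[CH:8]/[N+](=O)[O-]>>C[C@@H:1]1[C@H:9]2O[C@H:7]([CH:4]=[C:2]2Br)[C@H:8]1[N+](=O)[O-]`

`N#C[c:2]1[cH:4][cH:7]o[cH:9]1.C/[CH:1]=[CH:8]/[N+](=O)[O-]>>C[C@@H:1]1[C@H:9]2O[C@H:7]([CH:4]=[C:2]2C#N)[C@H:8]1[N+](=O)[O-]`

The two reactions shown share their class: either one, taken from left to right as drawn, is a Diels-Alder reaction.

A single group is exchanged between the two reactions: the bromo member carries a bromine atom on C2, and the cyano member carries a cyano group on that atom. The left-hand side of each reaction holds two molecules: a substituted furan, a five-membered ring in which the oxygen atom joins C7 and C9, and nitropropene, with the methyl group on C1 and the nitro group on C8. The right-hand side of each holds one molecule, a bicyclic ether: a six-membered carbon ring of C1, C9, C2, C4, C7 and C8, with the oxygen atom bridging C7 and C9. The right-hand side has two bonds that the left-hand side lacks, C7-C8 and C9-C1. C7-C4, C2-C9 and C8-C1 each drop to a single bond, and C4-C2 rises to a double bond. The exchanged group stays on C2 on both sides, an atom in the double bond C2-C9 on the left and in the double bond C4-C2 on the right. C2 stands next to C9, an end of the new bond C9-C1. C7, an end of the new bond C7-C8, is reached from C2 through C4.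

What is compared throughout is the reaction energy at B3LYP-D3(BJ)/def2-SVP in the gas phase; for both members the reaction energy is taken between the separate, relaxed molecules of the two sides, right-hand side less left-hand side; the four numbers rest on the structures optimised at B3LYP-D3(BJ)/def2-SVP, on which the harmonic frequencies are computed at the same level; two reaction energies within 1.0 kcal/mol of each other are too close to call; otherwise the more negative one is named as the lower; in the free energies the temperature is 298.15 K and each molecule is an ideal gas at 1 atm; two molecules end as one in both reactions: translation and rotation are given up for vibration, a loss of entropy that the free energy counts and the electronic energy does not.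

In electronic energy the reaction energy of the bromo member is -12.0 kcal/mol and that of the cyano member -9.4 kcal/mol, so that the bromo member lies 2.6 kcal/mol lower.

In free energy, 5.6 kcal/mol is computed as the reaction energy of the bromo member, 8.0 kcal/mol as that of the cyano member: the bromo member is lower in reaction energy by 2.4 kcal/mol.

Run the cyano member's reaction forwards and the bromo member's backwards, on paper: the energy of that exchange is the cyano member's reaction energy less the bromo member's.

The shifts from electronic energy to free energy are +17.6 kcal/mol (the bromo member) and +17.4 kcal/mol (the cyano member); the difference reads +2.6 kcal/mol in electronic energy and +2.4 kcal/mol in free energy and so changes by 0.2 kcal/mol.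

In this class, where 3,577 pairs of 3,821 reactions are counted, signs aside, the median is 18.9 kcal/mol for a reaction energy's shift and 0.4 kcal/mol for a difference's change, and 0.8 kcal/mol bounds the change in eight pairs out of ten; a lower member is named in electronic energy in 2,301 pairs; in free energy that member stays lower in 2,071, gives way in none, and the call is too close in 230; this pair is part of that count.

If a further pair from the class is to be judged, carry the difference in electronic energy over unchanged; eight times out of ten the difference in free energy lies within 0.8 kcal/mol of that; the ranking is kept in 2,071 of 2,301 ranked pairs; for a single reaction energy the median shift is 18.9 kcal/mol, two times the difference's 0.4 kcal/mol or more; agreement between the two settings is counted; the accuracy of the harmonic treatment is a separate matter.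

Held against that rule, this pair's difference changes by 0.2 kcal/mol, within the rule's 0.8 kcal/mol; the ranking is the same both times: the bromo member lies lower in electronic energy and in free energy.

How often such an estimate holds was counted on some computed cases of the class; for further cases it may hold less often.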